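One bond has to be made in `C/[CH:6]=[CH:8]/[CH:5]=[CH:2]\[C:1](c1ccoc1)=[C:4]=O>>C[C@H:6]1[CH:8]=[CH:5][CH:2]=[C:1](c2ccoc2)[C:4]1=O`: C4-C6. No bond has to be broken outright. C4-C1, C2-C5 and C8-C6 each drop to a single bond, and C1-C2 and C5-C8 each rise to a double bond. C4 keeps its oxygen, C1 keeps the furan ring, and C6 keeps the methyl group. The product holds a six-membered ring of carbon atoms. As drawn, from left to right, this step is a six-electron ring closure of a dienylketene to a cyclohexa-2,4-dienone.

One saddle point connects the two ends of this step, yet its barrier can be quoted in several ways. How high is that barrier, in which kind of energy, and counted from which starting point? A convention comes before any number: what follows is electronic energy at ωB97M-V/def2-TZVP on geometries from B3LYP-D3(BJ)/def2-SVP in the gas phase wherever nothing else is named, with each barrier counted from the reactant at its lowest located minimum. On that footing, the calculation finds a barrier of 11.1 kcal/mol in electronic energy above the reactant at its lowest located minimum at ωB97M-V/def2-TZVP//B3LYP-D3(BJ)/def2-SVP in the gas phase.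

Vibrations enter next, beginning with the zero-point term. With zero-point energy included, the step has a barrier of 10.9 kcal/mol in electronic energy with zero-point energy above the reactant at its lowest located minimum at ωB97M-V/def2-TZVP//B3LYP-D3(BJ)/def2-SVP in the gas phase. Going from electronic energy to electronic energy with zero-point energy at B3LYP-D3(BJ)/def2-SVP in the gas phase moves the barrier, counted from the reactant at its lowest located minimum, by 0.2 kcal/mol, which counts as about the same. The enthalpy count gives a barrier of 10.1 kcal/mol in enthalpy above the reactant at its lowest located minimum at ωB97M-V/def2-TZVP//B3LYP-D3(BJ)/def2-SVP in the gas phase. Going from electronic energy to enthalpy at B3LYP-D3(BJ)/def2-SVP in the gas phase moves the barrier, counted from the reactant at its lowest located minimum, by 1.0 kcal/mol, which counts as about the same. The harmonic free energy gives a barrier of 12.8 kcal/mol in free energy (harmonic, 1 atm) above the reactant at its lowest located minimum at ωB97M-V/def2-TZVP//B3LYP-D3(BJ)/def2-SVP in the gas phase. Going from electronic energy to free energy (harmonic, 1 atm) at B3LYP-D3(BJ)/def2-SVP in the gas phase raises the barrier, counted from the reactant at its lowest located minimum, by 1.7 kcal/mol.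

The treatment of low modes after Grimme gives each vibration an entropy between that of a harmonic oscillator and that of a free rotor, closer to the rotor the softer the vibration, while zero-point energy and enthalpy stay harmonic. With that treatment of the low modes, the free energy gives a barrier of 12.2 kcal/mol in free energy (low modes after Grimme, 1 atm) above the reactant at its lowest located minimum at ωB97M-V/def2-TZVP//B3LYP-D3(BJ)/def2-SVP in the gas phase. Going from electronic energy to free energy (low modes after Grimme, 1 atm) at B3LYP-D3(BJ)/def2-SVP in the gas phase raises the barrier, counted from the reactant at its lowest located minimum, by 1.1 kcal/mol.

The standard state is the last setting of this kind. Taken to the molar standard state, the harmonic treatment gives a barrier of 12.8 kcal/mol in free energy (harmonic, 1 M) above the reactant at its lowest located minimum at ωB97M-V/def2-TZVP//B3LYP-D3(BJ)/def2-SVP in the gas phase. The low modes after Grimme at that same standard state give a barrier of 12.2 kcal/mol in free energy (low modes after Grimme, 1 M) above the reactant at its lowest located minimum at ωB97M-V/def2-TZVP//B3LYP-D3(BJ)/def2-SVP in the gas phase.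

Every barrier so far starts from the reactant at its lowest located minimum. The path of the step begins at a minimum of its own at the reactant end. What does the count look like from there? The calculation has a barrier of 7.7 kcal/mol in electronic energy above the minimum at the reactant end of the path at ωB97M-V/def2-TZVP//B3LYP-D3(BJ)/def2-SVP in the gas phase.

Where does the step lead? The calculation assigns the step a reaction energy in electronic energy between the minima at the two ends of the path at ωB97M-V/def2-TZVP//B3LYP-D3(BJ)/def2-SVP in the gas phase that comes to -30.6 kcal/mol. It also assigns the step a reaction energy in electronic energy between the minima at the two ends of the path at B3LYP-D3(BJ)/def2-SVP in the gas phase that comes to -31.4 kcal/mol.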